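What do the structures themselves show? Here they are as drawn: `c1cc([C@@H]2C[N:9](Cc3c2ccc(c3C)C)CCCCN)ccc1.[CH3:5][Cl:1]>>Cc1ccc2c(c1C)C[N@+:9](CCCCN)([CH3:5])C[C@H]2c1ccccc1.[Cl-:1]`. In the substrate, N9 bears three carbon groups: two ring methylenes, one beside the benzene ring with its two methyl groups and the other beside the carbon with the phenyl group, and a four-carbon chain tipped with an amino group. C5 is a methyl carbon bearing Cl1. Between the two sides N9-C5 forms and C5-Cl1 breaks, and in the product N9 has four carbon groups and a positive charge, beside a chloride ion.

In kind, the step is a substitution of halide by a tertiary amine.

How high is the barrier to this step, and is it one number or several? A height means nothing until its terms are known: the scale is gas-phase electronic energy, from the separated molecules, unless said otherwise. Both energies and geometries were taken from OrbMol v2 (a neural network potential).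

What, then, is the height in those terms? The saddle point carries a barrier of 25.8 kcal/mol in electronic energy above the isolated molecules. The barrier rests on one starting conformer.

What happens to the barrier when vibrations enter? The treatment of low modes after Grimme gives each vibration an entropy between that of a harmonic oscillator and that of a free rotor, closer to the rotor the softer the vibration, while zero-point energy and enthalpy stay harmonic. Free energy (298 K and 1 atm, low modes treated after Grimme) in place of electronic energy raises the barrier measured from the isolated molecules by 12.9 kcal/mol. The free-energy count comes to a barrier of 38.7 kcal/mol in free energy above the separated molecules.

A sceptic has one more thing to ask: where does the count begin? The two partners offer a second zero. The same saddle point also carries a barrier of 29.9 kcal/mol in electronic energy above the partners' complex. Counting from the complex of the two partners instead of the separated molecules adds 4.1 kcal/mol to the electronic barrier. The free-energy counterpart is a barrier of 33.2 kcal/mol in free energy above the two partners' complex. The potential mimics ωB97M-V in def2-TZVPD.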